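Student: Here is the step I was given, `C[C:6]1(C)[C:3](=O)[O:9][C@H:8]1C1CCC1>>C[C:6](C)=[CH:8]C1CCC1.O=[C:3]=[O:9]`. How does it run, and how high is its barrier?

Tutor: Let us begin with what the drawing tells you, with no calculation yet. On the left stands one molecule with a four-membered ring. The ring atoms are C6, C3, O9 and C8. C3 carries a carbonyl oxygen outside the ring and is joined to the ring oxygen O9. O9 is joined to C8, and C8 closes the ring back to C6. Now look at what sits on the ring. C6 bears two methyl groups and has no hydrogen. C8 bears one hydrogen and a cyclobutyl group. Those are all the groups on the ring.

On the right stand two molecules, `C[C:6](C)=[CH:8]C1CCC1` and `O=[C:3]=[O:9]`. Compare the two sides and you can list what must change. C6-C3 breaks and C8-O9 breaks, so the ring is gone. C6-C8 rises to a double bond, and O9-C3 rises to a double bond. C3 leaves with both of its oxygens, while C6 and C8 remain in the alkene with the methyl groups and the cyclobutyl group. As drawn, from left to right, this step is a loss of carbon dioxide from a beta-lactone ([2+2] cycloreversion to an alkene).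

Now reason forward, as you would with no computer at hand. From the structures alone one would expect a single transition state and no intermediate, so the whole change should run in one stage. The two cleavages should still differ in timing. The forecaster reasoned that C8-O9 would stretch first, because breaking it would build positive charge on C8 and negative charge on the departing carboxylate fragment. The forecaster argued that this polarized arrangement would be much easier to reach than a symmetric rupture of both bonds. The cyclobutyl group on C8 should stabilize the positive character there and ease that stretching. C6-C3 would let go only once C8-O9 was well extended. The forecaster judged that the transition state would sit roughly midway along the path, neither very early nor very late. The forecaster reasoned that the four-membered ring would lower the cost, but it also reasoned that cutting a carbon-carbon bond and a carbon-oxygen bond in one event would still be costly. From these two thoughts the forecaster guessed a figure for the barrier.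

Now we can follow the path in the calculation. What follows is electronic energy at B3LYP-D3(BJ)/def2-SVP in the gas phase wherever nothing else is named, with each barrier counted from the minimum at the reactant end of the path. For the bonds, the charges are IAO charges and the bond orders are of Wiberg's kind, in the IAO basis. Keep your eye on the two ring bonds, C6-C3 and C8-O9, and read their lengths and bond orders beside the energy. At 25% of the stretch of the path in which the bonds change the electronic energy at B3LYP-D3(BJ)/def2-SVP in the gas phase is 23.4 kcal/mol above the minimum at the reactant end of the path, with C6-C3 at 1.57 Å (bond order 0.85), C8-O9 at 1.92 Å (0.62).

From there, ask where the top of the climb lies. The transition state comes at 53% of the stretch of the path in which the bonds change. The blind forecast that the transition state would be central holds: judged by how far the bond changes have come, the transition state is central. How high is that top? The calculation gives a barrier of 35.5 kcal/mol in electronic energy above the minimum at the reactant end of the path at B3LYP-D3(BJ)/def2-SVP in the gas phase, and beside it stands a barrier of 40.4 kcal/mol in electronic energy above the minimum at the reactant end of the path at ωB97M-V/def2-TZVP//B3LYP-D3(BJ)/def2-SVP in the gas phase. On the height of the barrier, the blind forecast of 36.0 kcal/mol for the barrier in electronic energy above the minimum at the reactant end of the path at B3LYP-D3(BJ)/def2-SVP in the gas phase was 0.5 kcal/mol too high, which counts as a hit.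

Do the two ring bonds change together or one after the other? C8-O9 is half changed at 38% of the stretch of the path in which the bonds change, and C6-C3 is half changed at 59% of that stretch. The blind forecast that C8-O9 would change before C6-C3 along the path holds: along the path C6-C3 lags behind C8-O9. And how many stages does the path have? The forecast that the path would run in one stage holds: the path has a single stage.

Past the transition state, the same two bonds and the energy are worth reading once more. At 73% of the stretch of the path in which the bonds change the electronic energy at B3LYP-D3(BJ)/def2-SVP in the gas phase is 26.8 kcal/mol above the minimum at the reactant end of the path, with C6-C3 at 1.99 Å (bond order 0.26), C8-O9 at 2.28 Å (0.04). At 73% of that stretch the path is not yet at its end: the energy there lies 40.5 kcal/mol above the minimum at the product end of the path. The step has a reaction energy in electronic energy between the minima at the two ends of the path at B3LYP-D3(BJ)/def2-SVP in the gas phase that comes to -13.7 kcal/mol.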